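`C[C:3](/[CH:1]=[C:9](/c1c(F)c(F)c(F)c(F)c1F)[CH:5]=[CH2:8])=[C:7]=O`

Begin at the reacting atoms: C7 is the ketene carbon that holds the oxygen, C3 next to it carries a methyl group, and the chain runs on through C1 to C9, which bears a pentafluorophenyl group, and then to C5 and the methylene end C8: `C[C:3](/[CH:1]=[C:9](/c1c(F)c(F)c(F)c(F)c1F)[CH:5]=[CH2:8])=[C:7]=O>>C[C:3]1=[CH:1][C:9](c2c(F)c(F)c(F)c(F)c2F)=[CH:5][CH2:8][C:7]1=O`. As drawn, from left to right, this step is a six-electron ring closure of a dienylketene to a cyclohexa-2,4-dienone.

In the reactant six carbons stand in an unbroken row, C7, C3, C1, C9, C5, C8, with double bonds at C7-C3, C1-C9 and C5-C8 and single bonds at C3-C1 and C9-C5. C3 and C9 hold no hydrogen, C1 and C5 hold one each, and C8 holds two. The two ends of the row meet: C7-C8 forms. In the same step C7-C3 drops to a single bond, C1-C9 drops to a single bond and C5-C8 drops to a single bond, while C3-C1 rises to a double bond and C9-C5 rises to a double bond. The product has a six-membered carbon ring. Its ketone carbon C7 has C3 on one side and C8 on the other, and C8 is now a ring methylene lying between C7 and C5. In that ring C1 stands between the methyl-bearing C3 and the aryl-bearing C9.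

Barriers are told in electronic energy, at B3LYP-D3(BJ)/def2-SVP; the geometries are those optimised in the gas phase, and a solvent model enters by single-point energies on them; as its zero a barrier has the minimum at the reactant end of the path. For this step a barrier of 5.4 kcal/mol in the gas phase stands beside one of 5.3 kcal/mol in a conductor-like polarizable continuum model of toluene; that makes a shift of -0.1 kcal/mol. Among the steps counted for the class, 67 in all, the median shift of the barrier is -0.2 kcal/mol; eight of ten lie between -0.3 kcal/mol and -0.1 kcal/mol; this step belongs to those counted and lies at the upper edge of that span. For a further step that belongs to this class, take 0.2 kcal/mol off its barrier in the gas phase to estimate the one in the conductor-like model of toluene, plus or minus 0.1 kcal/mol (so far does the span reach from its median); the margin is on the shift alone, not on how true the continuum model is. Taking this step as the case, 5.4 kcal/mol less 0.2 kcal/mol is 5.2 kcal/mol; computed in the conductor-like model of toluene, the barrier is 5.3 kcal/mol; the two lie 0.1 kcal/mol apart, inside the margin; the barrier in the gas phase, left as it is, lies just as far from the value computed in the conductor-like model of toluene, 0.1 kcal/mol.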